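The question: what barriers do the four paths have that join a methyl-substituted diene and a chlorinated aromatic aldehyde, and what goes along with those barriers?

The diene `C/[CH:1]=[CH:3]\[CH:7]=[CH2:2]` carries a methyl group on its terminus C1, and its other terminus C2 is a bare methylene end. C3 and C7 lie between them. The aldehyde `Clc1ccccc1[CH:9]=[O:5]` has its carbonyl group in C9 and O5, and C9 bears a benzene ring with a chlorine atom next to the point of attachment. Both diene termini bond to the carbonyl group, and a six-membered ring closes: `C/[CH:1]=[CH:3]\[CH:7]=[CH2:2].Clc1ccccc1[CH:9]=[O:5]>>C[C@@H:1]1[CH:3]=[CH:7][CH2:2][C@@H:9](c2ccccc2Cl)[O:5]1`.

Two bonds form on every path, and the fork lies in which two. On the meta paths C2-C9 and C1-O5 form, giving products such as `C[C@@H:1]1[CH:3]=[CH:7][CH2:2][C@@H:9](c2ccccc2Cl)[O:5]1`. On the ortho paths C1-C9 and C2-O5 form, giving products such as `C[C@@H:1]1[CH:3]=[CH:7][CH2:2][O:5][C@@H:9]1c1ccccc1Cl`. Each of these comes as an endo and an exo path, which makes four paths from the same two molecules. In the ring, C9-O5 drops to a single bond, C1-C3 and C2-C7 drop to single bonds, and C3-C7 rises to a double bond.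

The forecaster reasoned that the methyl group would make C2 the richest end of the diene and that the electrophilic C9 would bond there. The forecaster argued that both ortho paths would lie above both meta paths because the forming C1-C9 bond would have to pass the methyl group. The forecaster expected that endo would lie below exo in the meta pair, since the aryl group at C9 would be remote from the methyl group. The forecaster expected that exo would lie below endo in the ortho pair, since the endo ring would be pushed toward the methyl group.

Unless something else is named, barriers are counted from the separated molecules and given in electronic energy, in the gas phase, at ωB97M-V/def2-TZVP//B3LYP-D3(BJ)/def2-SVP. The blind forecast that the barriers would rise in the order the endo meta path, the exo meta path, the exo ortho path and the endo ortho path does not hold: in rising order of the barrier in electronic energy above the separated molecules at ωB97M-V/def2-TZVP//B3LYP-D3(BJ)/def2-SVP in the gas phase: the endo meta path, 25.8 kcal/mol; the endo ortho path, 27.0 kcal/mol; the exo meta path, 28.5 kcal/mol, and the exo ortho path, 29.3 kcal/mol, about the same.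

At each transition state the reacting atoms form a ring of six atoms. By bond order is meant the Wiberg bond order in the IAO basis, by charge the IAO charge, at B3LYP-D3(BJ)/def2-SVP. The transition state is central in all four paths.

Now the two forming bonds, path by path. For the first of the meta paths, C2-C9 stands at 44% of its change in bond order at the transition state of the endo meta path, and C1-O5 stands at 40% of its change in bond order. Its partner has the same pair of bonds: C2-C9 stands at 43% of its change in bond order at the transition state of the exo meta path, and C1-O5 stands at 38% of its change in bond order.

The ortho paths have the other pair. In the calculation, C1-C9 stands at 46% of its change in bond order at the transition state of the endo ortho path, and C2-O5 stands at 44% of its change in bond order. C1-C9 and C2-O5 are about equally far along at the transition state of the endo ortho path. The remaining path shows this: C1-C9 stands at 43% of its change in bond order at the transition state of the exo ortho path, and C2-O5 stands at 44% of its change in bond order. C2-O5 and C1-C9 are about equally far along at the transition state of the exo ortho path.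

The charges on the diene ends come next. The optimised structure has -0.29 e on C2 at the transition state of the endo meta path and 0.04 e on C1. The other endo path carries -0.13 e on C1 at the transition state of the endo ortho path and -0.12 e on C2.

These same two paths are the ones to set side by side for the verdict. The endo meta path is favoured over the endo ortho path, of the paths computed. In the calculation, the barrier in electronic energy above the separated molecules at ωB97M-V/def2-TZVP//B3LYP-D3(BJ)/def2-SVP in the gas phase of the endo meta path lies 1.2 kcal/mol below that of the endo ortho path.

Now the reaction energies. In rising order of the reaction energy in electronic energy between the separate, relaxed molecules of the two sides at ωB97M-V/def2-TZVP//B3LYP-D3(BJ)/def2-SVP in the gas phase: the exo meta path, -29.1 kcal/mol, and the endo meta path, -28.1 kcal/mol, about the same; the exo ortho path, -26.5 kcal/mol, and the endo ortho path, -26.0 kcal/mol, about the same.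

Does the reaction energy go along with the barrier here?

Among the four paths, in two of the three pairs that differ in both, the lower barrier in electronic energy above the separated molecules at ωB97M-V/def2-TZVP//B3LYP-D3(BJ)/def2-SVP in the gas phase goes with the lower reaction energy between the separate, relaxed molecules of the two sides, in the other one with the higher: the two do not go one way together; in two further pairs the barrier differs though the reaction energy does not.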